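Notes to self: begin with what sits on the reacting atoms in `CCO[C:2](=[CH2:1])[CH2:4][S@@:7](C)=[O:3]>>CCO[C:2]([CH2:1][O:3][S:7]C)=[CH2:4]`. C2 carries the ethoxy group, attached through its oxygen, and it stands between two carbons. One is the methylene end C1, joined to C2 by the drawn double bond. The other is the methylene C4, joined to C2 by a single bond. So the ethoxy group sits on an alkene carbon, and the left side is an enol ether as well as a sulfoxide. C1 bears two hydrogens and C4 bears two hydrogens. C4 also holds the sulfur S7. Besides C4, S7 carries a methyl group and the oxygen O3, drawn doubly bonded. The left side has a stereo mark at S7, which is its one stereocentre as drawn. On the right side the same atoms are connected differently. C2 still has its ethoxy group, but now C4 is the methylene end of the alkene. C1 has become a methylene carrying O3, O3 is bonded to S7, and S7 keeps its methyl group and has no stereo mark. That right side is a sulfenate ester, an isomer of the left side, and neither side has a formal charge.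

As drawn, from left to right, this step is a [2,3]-sigmatropic rearrangement of an allylic sulfoxide or selenoxide (the Mislow-Evans type).

Now the account of the bonds, atom by atom. C1-O3 forms, so the oxygen ends up on the carbon that began as the alkene end. C4-S7 breaks, so the sulfur leaves the carbon that held it. C2-C4 rises to a double bond. C1-C2 drops to a single bond. S7-O3 drops to a single bond, and that link between oxygen and sulfur survives the step. So one bond forms, one breaks, and three change order, all among five atoms: C1, C2, C4, O3 and S7. The ethoxy group stays on C2 throughout, the methyl group stays on S7, and every hydrogen stays on its carbon. Reading along the chain, the alkene has shifted from C1-C2 to C2-C4. At the saddle point the reacting atoms form a ring of five atoms.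

At B3LYP-D3(BJ)/def2-SVP in the gas phase: electronic energies, counted from the minimum at the reactant end of the path; a bond's progress is the share made of its change in Wiberg bond order between the path's two ends. The step has a barrier of 16.5 kcal/mol and a reaction energy of -6.3 kcal/mol. At the saddle point C1-O3 measures 2.05 Å (bond order 0.38) and C4-S7 measures 2.58 Å (bond order 0.29). At the saddle point the two forming and breaking bonds have come 52% of their way on the mean; its class, 96 steps computed alike, has a median of 45%, with eight of ten from 39% to 49%: this step lies over the upper end of that span. Of these steps the half with a reaction energy of -10.2 kcal/mol or under has its saddle points at a median of 43%, the other half at 47%: in this class the bonds have come less far at the saddle points of the more downhill steps; this step is of the less downhill half. Its class beside two others computed alike, in the order of their median reaction energies; each gives that median and the median of how far the bonds have come at the saddle points: an uncatalysed four-centre hydrosilylation of a carbonyl group, 44 steps: -36.5 kcal/mol, 42%; this step's class, 96 steps: -10.2 kcal/mol, 45%; a loss of carbon monoxide from a pyrrole-2,3-dione to an imidoylketene, 182 steps: +37.8 kcal/mol, 74%. A next step of this step's class has 6 points to allow for around the class's median: eight of ten or more of its steps keep within that; less far the more downhill that next step is. Oxidised sulfur needs a larger basis than def2-SVP. With the geometries unchanged, a better level, ωB97M-V/def2-TZVP, gives this step a barrier of 30.4 kcal/mol and a reaction energy of +4.2 kcal/mol. In electronic energy the step is therefore uphill, not downhill. At ωB97M-V/def2-TZVP the median reaction energy for this step's class would be about -1 kcal/mol in place of -10.2 kcal/mol. At ωB97M-V/def2-TZVP the median reaction energy for the loss of carbon monoxide from a pyrrole-2,3-dione to an imidoylketene would be about +29 kcal/mol in place of +37.8 kcal/mol. In solution an allylic sulfoxide is as a rule more stable than its sulfenate, so that rearrangement usually runs slightly uphill.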